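How high is the barrier of this step, and what does "the barrier" mean when one saddle point can carry several numbers?

Let us start with the drawing: `COC(=O)[C:5]#[N+:8][S-:4].CC(C)(C)[C:9]#[CH:2]>>COC(=O)[c:5]1[n:8][s:4][cH:2][c:9]1C(C)(C)C`. On the left, the ester group sits on C5, C5 is joined to N8, and N8 carries S4. In the alkyne, the tert-butyl group sits on C9, and C2 carries a hydrogen. The new bonds are C5-C9 and S4-C2, and they close a five-membered ring of C5, N8, S4, C2 and C9. As drawn, from left to right, this step is a 1,3-dipolar cycloaddition of a nitrile sulfide to an alkyne.

From the structures alone, what should the barrier be? The forecaster reasoned that the dipole was soft and cheap to distort. The forecaster reasoned that the ester group lowered the frontier orbital energies of the dipole, and it judged the alkyl-substituted alkyne a good partner. The tert-butyl group beside the ester-bearing carbon should raise the barrier. Alkynes should also be less reactive partners than alkenes. The forecaster judged that these effects pulled against each other. For the overall energy, the forecaster reasoned that two pi bonds were traded for two sigma bonds. The finished ring and the poor, eager dipole should both make the step exothermic.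

Now to the calculation. Unless something else is named, an energy here is an electronic energy at ωB97M-V/def2-TZVP on geometries from B3LYP-D3(BJ)/def2-SVP in the gas phase, and a barrier is counted from the separated molecules. Here the step shows a 13.6 kcal/mol barrier in electronic energy above the separated molecules at ωB97M-V/def2-TZVP//B3LYP-D3(BJ)/def2-SVP in the gas phase. As to the height of the climb, the blind forecast of 17.0 kcal/mol for the barrier in electronic energy above the separated molecules at ωB97M-V/def2-TZVP//B3LYP-D3(BJ)/def2-SVP in the gas phase lies 3.4 kcal/mol over the calculated value.

The other starting point is the complex that the two molecules form on the way in. From there the same saddle point shows a 20.1 kcal/mol barrier in electronic energy above the complex of the two partners at ωB97M-V/def2-TZVP//B3LYP-D3(BJ)/def2-SVP in the gas phase. Take next the level on which the geometries were optimised, where both starting points can be set side by side. Counted from the complex of the two partners the barrier in electronic energy at B3LYP-D3(BJ)/def2-SVP in the gas phase is 9.0 kcal/mol higher than counted from the separated molecules. One caution: in a basis of this size each partner borrows the other's basis functions once the two are close, which lowers the complex and the transition state by a few kcal/mol against the separated molecules (basis-set superposition).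

Now the level itself changes. On the geometries optimised at B3LYP-D3(BJ)/def2-SVP, the saddle point's and those of the minima on both sides, the barrier in electronic energy above the separated molecules in the gas phase comes to 9.1 kcal/mol at B3LYP-D3(BJ)/def2-SVP, 12.6 kcal/mol at M06-2X/6-31G(d), 15.4 kcal/mol at M06-2X/def2-TZVP, 9.0 kcal/mol at PBE0-D3(BJ)/def2-SVP and 13.6 kcal/mol at ωB97M-V/def2-TZVP. Taken one at a time, set against B3LYP-D3(BJ)/def2-SVP, M06-2X/6-31G(d)//B3LYP-D3(BJ)/def2-SVP raises the barrier, counted from the separated molecules, by 3.5 kcal/mol, both in electronic energy in the gas phase. Next, set against B3LYP-D3(BJ)/def2-SVP, M06-2X/def2-TZVP//B3LYP-D3(BJ)/def2-SVP raises the barrier, counted from the separated molecules, by 6.3 kcal/mol, both in electronic energy in the gas phase. Last, set against B3LYP-D3(BJ)/def2-SVP, PBE0-D3(BJ)/def2-SVP//B3LYP-D3(BJ)/def2-SVP moves the barrier, counted from the separated molecules, by 0.1 kcal/mol, which counts as about the same, both in electronic energy in the gas phase.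

Where does the step lead? The step has a -89.7 kcal/mol reaction energy in electronic energy between the separate, relaxed molecules of the two sides at ωB97M-V/def2-TZVP//B3LYP-D3(BJ)/def2-SVP in the gas phase. The path shows a -83.1 kcal/mol reaction energy in electronic energy between the minima at the two ends of the path at ωB97M-V/def2-TZVP//B3LYP-D3(BJ)/def2-SVP in the gas phase. It also shows a -73.6 kcal/mol reaction energy in electronic energy between the minima at the two ends of the path at B3LYP-D3(BJ)/def2-SVP in the gas phase. The blind forecast of -62.0 kcal/mol for the reaction energy in electronic energy between the separate, relaxed molecules of the two sides at ωB97M-V/def2-TZVP//B3LYP-D3(BJ)/def2-SVP in the gas phase lies 27.7 kcal/mol over the calculated value.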